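`C[C:2](=[O:9])[C@H:7](c1cccnc1)[SiH:5](C)C`

Si5-O9 has to form and Si5-C7 has to break in `C[C:2](=[O:9])[C@H:7](c1cccnc1)[SiH:5](C)C>>C/[C:2]([O:9][SiH:5](C)C)=[CH:7]\c1cccnc1`. The step drawn here, read from left to right, is a 1,3-shift of a silyl group from carbon to oxygen.

Check that against the atoms, one at a time. On the left, C7 carries four partners: a hydrogen, the pyridine ring, Si5 and C2. C2 carries a methyl group and is doubly bonded to O9. Si5 carries two methyl groups and a hydrogen besides its bond to C7. On the right, Si5 keeps those two methyl groups and that hydrogen, and its bond now runs to O9. O9 is bonded to C2 and Si5. C7 keeps its hydrogen and the pyridine ring. The reacting atoms form a chain, C7, C2, O9, with Si5 at one end on the left and at the other end on the right. C2-O9 drops to a single bond. C7-C2 rises to a double bond. C7 is drawn as a stereocentre on the left and as a doubly bonded carbon on the right. The pyridine ring and the methyl groups stay as drawn on both sides.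

Distances and energies lie beyond the drawing, and they need their terms. Energies are given in electronic energy at B3LYP-D3(BJ)/def2-SVP in the gas phase, unless something else is named, and a barrier is counted from the minimum at the reactant end of the path. Bond orders are Wiberg bond orders in the IAO basis.

Start with Si5: how far does it stand from O9, and how much of its bond to C7 is there? 2% into the stretch of the path in which the bonds change, the electronic energy at B3LYP-D3(BJ)/def2-SVP in the gas phase stands at 12.0 kcal/mol above the minimum at the reactant end of the path; Si5-O9 is 2.49 Å long (bond order 0.08), Si5-C7 is 1.98 Å long (0.75).

Where does the transition state lie on the way of Si5 from C7 to O9? The transition state lies at 52% of the stretch of the path in which the bonds change.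

How far have the changes around Si5 come at that transition state? Judged by how far the bond changes have come at the transition state, 52% on average (under 40% early, over 60% late), the transition state is central; the per cent of the stretch says where it lies on the way, which is another measure. The path runs in one stage.

How high does the path stand with Si5 at that place? The calculation finds a barrier in electronic energy above the minimum at the reactant end of the path at B3LYP-D3(BJ)/def2-SVP in the gas phase that comes to 28.4 kcal/mol. Beside it stands a barrier in electronic energy above the minimum at the reactant end of the path at ωB97M-V/def2-TZVP//B3LYP-D3(BJ)/def2-SVP in the gas phase that comes to 25.8 kcal/mol.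

And Si5-O9 and Si5-C7, what do they show at that transition state? 52% into the stretch of the path in which the bonds change, the electronic energy at B3LYP-D3(BJ)/def2-SVP in the gas phase stands at 28.4 kcal/mol above the minimum at the reactant end of the path; Si5-O9 is 1.99 Å long (bond order 0.41), Si5-C7 is 2.26 Å long (0.38). The point at 52% of that stretch is not the path's end: its energy stands 37.0 kcal/mol above the minimum at the product end of the path. The step carries a reaction energy in electronic energy between the minima at the two ends of the path at B3LYP-D3(BJ)/def2-SVP in the gas phase that comes to -8.6 kcal/mol.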